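`O[C:7]1=[CH:8][CH2:6][O:1]N[CH:3]=[CH:2]1`

I start with the bonds. C3-O1 forms. C6-O1 breaks. Those are the two changes to the single-bond skeleton, and the rest is a relay of double bonds between them.

Here is the ring I begin from: `O[C:7]1=[CH:8][CH2:6][O:1]N[CH:3]=[CH:2]1`. O1 is bonded to C6 on one side and to the nitrogen on the other. The nitrogen is bonded to C3. I walk on round: C3, C2, C7, C8, C6, and I am again at O1. C7 carries the hydroxyl group.

Now the relay. C3-C2 drops to a single bond. C7-C2 rises to a double bond. C7-C8 drops to a single bond. C8-C6 rises to a double bond. I check this against the product, `O/[C:7](=[CH:2]/[CH:3]1N[O:1]1)[CH:8]=[CH2:6]`. O1, the nitrogen and C3 now make a three-membered ring. C6 has become a terminal methylene end. The seven-membered ring is gone, and an open chain hangs from C3. Good, the bookkeeping closes.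

What does the saddle point look like? The reacting atoms are O1, C3, C2, C7, C8 and C6, and at the saddle point they form a ring of six atoms. The nitrogen stays outside that count.

Now I need energies, and I fix the convention once: the level is B3LYP-D3(BJ)/def2-SVP in the gas phase and the energies are given in electronic energy, unless something else is named; a barrier is counted from the minimum at the reactant end of the path. The saddle point and the minima on both sides were optimised at that level. Every other level is a single point on those same structures.

Two questions are open. How high is the barrier at each level? How much does the number move when the level changes?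

I go through the levels by name, the two with the split-valence basis ahead of the two with the triple-zeta basis. The calculation gives a 42.7 kcal/mol barrier in electronic energy above the minimum at the reactant end of the path at B3LYP-D3(BJ)/def2-SVP in the gas phase. Next, it gives a 42.7 kcal/mol barrier in electronic energy above the minimum at the reactant end of the path at B3LYP/def2-SVP//B3LYP-D3(BJ)/def2-SVP in the gas phase. Then it gives a 48.3 kcal/mol barrier in electronic energy above the minimum at the reactant end of the path at M06-2X/def2-TZVP//B3LYP-D3(BJ)/def2-SVP in the gas phase. For the fourth level it gives a 45.1 kcal/mol barrier in electronic energy above the minimum at the reactant end of the path at ωB97M-V/def2-TZVP//B3LYP-D3(BJ)/def2-SVP in the gas phase.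

Now the other end of the path, in the same order. The calculation gives a reaction energy in electronic energy between the minima at the two ends of the path at B3LYP-D3(BJ)/def2-SVP in the gas phase that comes to 18.5 kcal/mol. Then comes a reaction energy in electronic energy between the minima at the two ends of the path at B3LYP/def2-SVP//B3LYP-D3(BJ)/def2-SVP in the gas phase that comes to 17.4 kcal/mol. After that the calculation gives a reaction energy in electronic energy between the minima at the two ends of the path at M06-2X/def2-TZVP//B3LYP-D3(BJ)/def2-SVP in the gas phase that comes to 16.0 kcal/mol. The fourth value is a reaction energy in electronic energy between the minima at the two ends of the path at ωB97M-V/def2-TZVP//B3LYP-D3(BJ)/def2-SVP in the gas phase that comes to 16.8 kcal/mol.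

The shifts remain, each against the level of the geometry. According to the calculation, in electronic energy in the gas phase, the change from B3LYP-D3(BJ)/def2-SVP to B3LYP/def2-SVP//B3LYP-D3(BJ)/def2-SVP moves the barrier, counted from the minimum at the reactant end of the path, by 0.0 kcal/mol, which counts as about the same. According to the same set of single points, in electronic energy in the gas phase, the change from B3LYP-D3(BJ)/def2-SVP to M06-2X/def2-TZVP//B3LYP-D3(BJ)/def2-SVP raises the barrier, counted from the minimum at the reactant end of the path, by 5.7 kcal/mol. And for the fourth level, in electronic energy in the gas phase, the change from B3LYP-D3(BJ)/def2-SVP to ωB97M-V/def2-TZVP//B3LYP-D3(BJ)/def2-SVP raises the barrier, counted from the minimum at the reactant end of the path, by 2.4 kcal/mol.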